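Which bonds have to be made and broken in `[CH:7]#[N+:9][NH-:5].c1ccc([C:4]#[CH:3])nc1>>c1ccc(-[c:4]2[cH:7][n:9][nH:5][cH:3]2)nc1`? Two bonds form, C7-C4 and N5-C3, and none of the bonds on the drawing breaks outright. What else changes? C7-N9 and C4-C3 are drawn as triple bonds on the left, and on the right each of them is a bond inside a new ring, with its two atoms still joined.

Take the partners one at a time. The first is `[CH:7]#[N+:9][NH-:5]`, a chain of three heavy atoms. C7 carries one hydrogen and a triple bond to N9. N9 bears a formal positive charge and a single bond to N5. N5 carries one hydrogen and a formal negative charge. So the chain has two ends, C7 and N5, and you can see that these are the atoms that take on new bonds.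

The second partner is `[CH:3]#[C:4]c1ccccn1`, a pyridine ring with an alkyne on the ring carbon next to the ring nitrogen. C4 is the alkyne carbon attached to that ring, and C3 is the terminal alkyne carbon, with one hydrogen.

Which end goes to which carbon? The drawing tells you: C7 pairs with C4, and N5 pairs with C3. Now walk round the product `c1ccc(-[c:4]2[cH:7][n:9][nH:5][cH:3]2)nc1` yourself: C4, C7, N9, N5, C3, and back to C4. That is a five-membered ring with two neighbouring nitrogens, N9 and N5. N5 keeps its hydrogen, N9 has none, C7 and C3 each keep theirs, and C4 holds the pyridine ring. At the transition state the reacting atoms form a ring of five atoms, and C7-C4 and N5-C3 form in the same step.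

How high is the pass on the way to that ring?

Energies are electronic, at B3LYP-D3(BJ)/def2-SVP; the barrier is counted from the complex of the two partners; each number in a solvent rests on single points at the gas-phase geometries and is set against the gas phase; 0.5 kcal/mol or less counts as about the same. For this ring closure, the calculation finds a barrier of 13.5 kcal/mol in the gas phase. The conductor-like model raises the barrier by 0.7 kcal/mol in acetonitrile and raises it by 0.4 kcal/mol in toluene: the second counts as about the same as in the gas phase. SMD raises the barrier by 0.2 kcal/mol in acetonitrile and raises it by 0.2 kcal/mol in toluene: both count as about the same as in the gas phase. The conductor-like model and SMD lie within 0.5 kcal/mol of each other in the barrier, for each solvent. Charges are IAO charges. The labelled atoms are C7, N9 and N5 of the chain and C4 and C3 of the alkyne, and the bonds that change at them include the new C7-C4 and N5-C3 and the triple bonds C7-N9 and C4-C3. At the transition state the labelled atoms bear 0.17 e less charge, signs aside, than at the reactant end of the path. Of every 100 steps computed alike whose labelled atoms bear over 0.10 e less charge, signs aside, at the transition state, acetonitrile in the conductor-like model lowers the barrier in 30, leaves it about the same in 35 and raises it in 35: this step is one of the 35 with the higher barrier; in SMD acetonitrile leaves this step's barrier about the same.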